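On the left of `C[S:4][O:3][CH2:1][C:8]#[C:6]c1c(F)c(F)c(F)c(F)c1F>>C[S@@:4](=[O:3])[C:6](c1c(F)c(F)c(F)c(F)c1F)=[C:8]=[CH2:1]`, a methyl group sits on S4, and S4 has one other neighbour, O3, by a single bond. O3 is joined in turn to C1, a methylene carbon with two hydrogens. C1 is joined to C8, one end of a carbon-carbon triple bond. C8 bears no group of its own: its two neighbours are C1 and C6. C6, the other end of the triple bond, carries a pentafluorophenyl ring, six ring carbons of which five bear a fluorine and the sixth is joined to C6. The starting material is an open-chain alkyne with a sulfur and an oxygen in a row on its methylene end, and this one molecule reacts with itself. In one step, sulfur moves along the chain to the other end of the alkyne: C6-S4 forms and C1-O3 breaks. At the transition state S4, O3, C1, C8 and C6 form a ring of five atoms. The product is an allene. C8-C1 rises to a double bond, and C6-C8, a triple bond in the reactant, is a double bond in the product, with C8 as the middle carbon of the two. O3-S4 rises to a double bond, and S4 now bears the methyl group, O3 and C6. C1 is the methylene end of the allene.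

For this reaction's class there is a card (the numbers of one class's reactions, counted together), made from 35 reactions that we computed ourselves; as drawn, each is a [2,3]-sigmatropic rearrangement of a propargylic sulfenate to an allenyl sulfoxide; these reactions all start from a propargylic methanesulfenate with a group on the alkyne's end carbon or the carbon that bears oxygen, or a propargylic sulfenate with a group on the alkyne's end carbon and a CH2 group on sulfur. Measured from the minimum at the reactant end of the path, every barrier here is an electronic energy at ωB97M-V/def2-TZVP//B3LYP-D3(BJ)/def2-SVP in the gas phase. The card's barriers have a median of 22.0 kcal/mol; eight of ten lie between 15.6 kcal/mol and 23.9 kcal/mol. Estimating each member by the median of all the others gives a mean absolute error of 1.9 kcal/mol, and 74% of the members come out within two kcal/mol. Estimated from the other members alone, this reaction's barrier is 22.0 kcal/mol. This reaction's barrier from the calculation itself is 23.7 kcal/mol. This reaction's barrier falls inside the span of eight of ten of the card's barriers. 1.7 kcal/mol too low: so the estimate came out, a miss about as large as the card's mean error of 1.9 kcal/mol. At the saddle point, C6-S4 spans 2.08 Å to 2.57 Å over the card's middle eight tenths, is estimated at 2.31 Å and calculated at 2.32 Å; C1-O3 spans 1.77 Å to 1.97 Å over the card's middle eight tenths, is estimated at 1.93 Å and calculated at 1.88 Å.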